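I take the drawing as it stands: `COC(=O)C[C:8]#[N+:1][S-:2].C[C:9](C)=[N:5]C(F)(F)F>>COC(=O)C[C:8]1=[N:1][S:2][N:5](C(F)(F)F)[C:9]1(C)C`. C8 carries a methylene group, and that methylene bears the methyl ester. N1 stands between C8 and S2, with a formal positive charge on N1 and a formal negative charge on S2. S2 is a terminal atom, with N1 as its one neighbour. In the other partner, C9 carries two methyl groups and N5 carries the trifluoromethyl group.

Now the bonds. Two bonds form: C8-C9 and S2-N5. C9-N5 drops to a single bond. C8-N1 is drawn triple on the left and double on the right. The product is drawn with a five-membered ring. In it, S2 has N1 and N5 as neighbours, and C9 has C8, N5 and both methyl groups.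

The step drawn here, read from left to right, is a 1,3-dipolar cycloaddition of a nitrile sulfide to an imine. This way round is one of two ways in which these two partners could add; calculation alone does not settle which way such partners take in an experiment.

I fix the structures now. The saddle point and the minima on both sides were optimised at B3LYP-D3(BJ)/def2-SVP, and every other level I use is a single point on those geometries. Three questions are open. How high is the barrier at the level of the optimisation? What reaction energy goes with it? How far do these two numbers differ from level to level?

Unless something else is named, barriers are counted from the separated molecules and given in electronic energy, in the gas phase, at B3LYP-D3(BJ)/def2-SVP. In the calculation the step has a 10.1 kcal/mol barrier at B3LYP-D3(BJ)/def2-SVP in the gas phase, in electronic energy, above the separated molecules. Across the whole step stands a reaction energy of -27.8 kcal/mol at B3LYP-D3(BJ)/def2-SVP in the gas phase, in electronic energy, between the separate, relaxed molecules of the two sides.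

I go through the names in order, one basis set after another. What does the level with the same functional and the other basis set give? Next comes an 11.2 kcal/mol barrier at B3LYP-D3(BJ)/6-31G(d)//B3LYP-D3(BJ)/def2-SVP in the gas phase, in electronic energy, above the separated molecules. Beside it stands a reaction energy of -27.0 kcal/mol at B3LYP-D3(BJ)/6-31G(d)//B3LYP-D3(BJ)/def2-SVP in the gas phase, in electronic energy, between the separate, relaxed molecules of the two sides. With B3LYP-D3(BJ)/def2-SVP as the reference, B3LYP-D3(BJ)/6-31G(d)//B3LYP-D3(BJ)/def2-SVP gives a barrier, counted from the separated molecules, that is 1.1 kcal/mol higher, in electronic energy in the gas phase.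

Two levels of this functional remain, and their names drop the dispersion suffix. What stands on the basis set of the optimisation? Here I find a 22.1 kcal/mol barrier at B3LYP/def2-SVP//B3LYP-D3(BJ)/def2-SVP in the gas phase, in electronic energy, above the separated molecules. With it goes a reaction energy of -15.3 kcal/mol at B3LYP/def2-SVP//B3LYP-D3(BJ)/def2-SVP in the gas phase, in electronic energy, between the separate, relaxed molecules of the two sides. With B3LYP-D3(BJ)/def2-SVP as the reference, B3LYP/def2-SVP//B3LYP-D3(BJ)/def2-SVP gives a barrier, counted from the separated molecules, that is 12.0 kcal/mol higher, in electronic energy in the gas phase.

And on the other basis set? This time the barrier reads as a 23.3 kcal/mol barrier at B3LYP/6-31G(d)//B3LYP-D3(BJ)/def2-SVP in the gas phase, in electronic energy, above the separated molecules. The energy of the whole step is a reaction energy of -14.5 kcal/mol at B3LYP/6-31G(d)//B3LYP-D3(BJ)/def2-SVP in the gas phase, in electronic energy, between the separate, relaxed molecules of the two sides. With B3LYP-D3(BJ)/def2-SVP as the reference, B3LYP/6-31G(d)//B3LYP-D3(BJ)/def2-SVP gives a barrier, counted from the separated molecules, that is 13.2 kcal/mol higher, in electronic energy in the gas phase.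

One level is left, with another functional and another basis set. What does it give on these structures? The last single point yields a 17.9 kcal/mol barrier at M06-2X/def2-TZVP//B3LYP-D3(BJ)/def2-SVP in the gas phase, in electronic energy, above the separated molecules. Its counterpart for the whole step is a reaction energy of -30.4 kcal/mol at M06-2X/def2-TZVP//B3LYP-D3(BJ)/def2-SVP in the gas phase, in electronic energy, between the separate, relaxed molecules of the two sides. With B3LYP-D3(BJ)/def2-SVP as the reference, M06-2X/def2-TZVP//B3LYP-D3(BJ)/def2-SVP gives a barrier, counted from the separated molecules, that is 7.8 kcal/mol higher, in electronic energy in the gas phase.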